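Look at `C1COC([CH2:3][OH:1])O1.C[N:8]=[CH2:9]>>C1COC([CH:3]=[O:1])O1.C[NH:8][CH3:9]` for what has to change: H3-C3 and O1-H1 break, H3-C9 and H1-N8 form. H3 leaves C3 and goes to the methylene end, C9, while H1 leaves O1 and goes to N8. C3-O1 rises to a double bond and C9-N8 drops to a single bond. The five-membered ring with its two oxygens hangs on C3 and stays as it is, and the methyl group on N8 also stays as it is. The alcohol ends up as an aldehyde, the imine as an amine, and nothing else is drawn taking part. As drawn, from left to right, this step is an uncatalysed transfer of two hydrogens from an alcohol to an imine.

I want two things from a calculation here. How high is the barrier for moving both hydrogens, and which way does the balance between the two sides tip? And how much do those answers depend on the level somebody happens to pick? The saddle point and the minima on both sides were optimised at B3LYP-D3(BJ)/def2-SVP in the gas phase, and every other level in this account is a single point on those structures. Energies are given in electronic energy at B3LYP-D3(BJ)/def2-SVP in the gas phase and a barrier is counted from the separated molecules, unless something else is named. The step has to clear a 17.8 kcal/mol barrier at B3LYP-D3(BJ)/def2-SVP in the gas phase, in electronic energy, above the separated molecules.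

Now the single points, one level at a time. Changing the basis set alone, the calculation puts the step at a 23.7 kcal/mol barrier at B3LYP-D3(BJ)/def2-TZVP//B3LYP-D3(BJ)/def2-SVP in the gas phase, in electronic energy, above the separated molecules. Then comes a second functional with that basis set, which gives a 21.6 kcal/mol barrier at PBE0-D3(BJ)/def2-TZVP//B3LYP-D3(BJ)/def2-SVP in the gas phase, in electronic energy, above the separated molecules. A third functional, again with that basis set, gives a 29.3 kcal/mol barrier at ωB97M-V/def2-TZVP//B3LYP-D3(BJ)/def2-SVP in the gas phase, in electronic energy, above the separated molecules. The remaining level brings its own functional and its own basis set, and there the step has a 29.4 kcal/mol barrier at M06-2X/6-311+G(d,p)//B3LYP-D3(BJ)/def2-SVP in the gas phase, in electronic energy, above the separated molecules.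

Next, the balance between the two sides, in the same order. The optimisation level itself gives a reaction energy of -2.0 kcal/mol at B3LYP-D3(BJ)/def2-SVP in the gas phase, in electronic energy, between the separate, relaxed molecules of the two sides. Its single point with the other basis set gives a reaction energy of -1.0 kcal/mol at B3LYP-D3(BJ)/def2-TZVP//B3LYP-D3(BJ)/def2-SVP in the gas phase, in electronic energy, between the separate, relaxed molecules of the two sides. The second functional comes out with a reaction energy of -1.1 kcal/mol at PBE0-D3(BJ)/def2-TZVP//B3LYP-D3(BJ)/def2-SVP in the gas phase, in electronic energy, between the separate, relaxed molecules of the two sides. The third has a reaction energy of -0.7 kcal/mol at ωB97M-V/def2-TZVP//B3LYP-D3(BJ)/def2-SVP in the gas phase, in electronic energy, between the separate, relaxed molecules of the two sides. The remaining level has a reaction energy of 0.6 kcal/mol at M06-2X/6-311+G(d,p)//B3LYP-D3(BJ)/def2-SVP in the gas phase, in electronic energy, between the separate, relaxed molecules of the two sides.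

How far does each single point sit from the barrier I started with? Taking the levels in the same order, going from B3LYP-D3(BJ)/def2-SVP to B3LYP-D3(BJ)/def2-TZVP//B3LYP-D3(BJ)/def2-SVP, in electronic energy in the gas phase, raises the barrier, counted from the separated molecules, by 5.9 kcal/mol. Next, going from B3LYP-D3(BJ)/def2-SVP to PBE0-D3(BJ)/def2-TZVP//B3LYP-D3(BJ)/def2-SVP, in electronic energy in the gas phase, raises the barrier, counted from the separated molecules, by 3.8 kcal/mol. For the third functional, going from B3LYP-D3(BJ)/def2-SVP to ωB97M-V/def2-TZVP//B3LYP-D3(BJ)/def2-SVP, in electronic energy in the gas phase, raises the barrier, counted from the separated molecules, by 11.5 kcal/mol. And for the remaining level, going from B3LYP-D3(BJ)/def2-SVP to M06-2X/6-311+G(d,p)//B3LYP-D3(BJ)/def2-SVP, in electronic energy in the gas phase, raises the barrier, counted from the separated molecules, by 11.6 kcal/mol.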